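`COC(=O)[C@@:6]12[C@@H](C)[C@H](Cl)[C@@H:7]([CH:5]=[CH:4]1)[O:9][C:2]2=O`

Start with what sits around the atoms that will react. C6 is a bridgehead carbon carrying the methyl ester, the lactone carbonyl carbon C2, the alkene carbon C4 and the ring carbon that bears a methyl group. C7, the other bridgehead, carries the lactone oxygen O9, the alkene carbon C5 and the ring carbon that bears the chlorine. Three two-atom bridges join these bridgeheads.

The step as drawn is `COC(=O)[C@@:6]12[C@@H](C)[C@H](Cl)[C@@H:7]([CH:5]=[CH:4]1)[O:9][C:2]2=O>>COC(=O)[C:6]1=[CH:4][CH:5]=[CH:7][C@@H](Cl)[C@@H]1C.O=[C:2]=[O:9]`.

The step drawn here, read from left to right, is a retro-Diels-Alder loss of carbon dioxide from the bicyclic adduct of a 2-pyrone and an alkene.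

Two bonds break, C6-C2 and C7-O9, and carbon dioxide leaves the ring. C6-C4 rises to a double bond, C5-C7 rises to a double bond, and C4-C5 drops to a single bond. O9-C2 rises to a double bond in the departing carbon dioxide.

The forecaster reasoned that the new double bond at C6 would conjugate with the ester and ease the climb. It reasoned that the alkene next to C7 would help carry the positive character building there. It also expected the opening of the bridges to help. On the overall energy, the forecaster reasoned that two ordinary single bonds would be exchanged for the strong second double bond of carbon dioxide and a diene conjugated with the ester. It expected the opening of the bicyclic frame to help here as well, and that electronic energy alone would put the step downhill.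

Energies are given in electronic energy at ωB97M-V/def2-TZVP//B3LYP-D3(BJ)/def2-SVP in the gas phase, unless something else is named, and a barrier is counted from the reactant at its lowest located minimum. The transition state has the s-cis shape at the ester carbonyl on C6. For the climb to it, the calculation finds a barrier in electronic energy above the reactant at its lowest located minimum at ωB97M-V/def2-TZVP//B3LYP-D3(BJ)/def2-SVP in the gas phase that comes to 38.2 kcal/mol. As for the height of that saddle point, the blind forecast of 30.0 kcal/mol for the barrier in electronic energy above the reactant at its lowest located minimum at ωB97M-V/def2-TZVP//B3LYP-D3(BJ)/def2-SVP in the gas phase lies 8.2 kcal/mol under the calculated value.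

Other levels can be tried on the same structures. Keeping the structures of the saddle point and of the minima on both sides as B3LYP-D3(BJ)/def2-SVP gave them, the barrier in electronic energy above the reactant at its lowest located minimum in the gas phase is 31.0 kcal/mol at B3LYP-D3(BJ)/def2-SVP, 39.8 kcal/mol at M06-2X/6-31G(d), 38.4 kcal/mol at M06-2X/def2-TZVP, 35.2 kcal/mol at PBE0-D3(BJ)/def2-TZVP and 38.2 kcal/mol at ωB97M-V/def2-TZVP. Each of these can then be read against the level that made the geometries. In electronic energy in the gas phase, the change from B3LYP-D3(BJ)/def2-SVP to M06-2X/6-31G(d)//B3LYP-D3(BJ)/def2-SVP raises the barrier, counted from the reactant at its lowest located minimum, by 8.8 kcal/mol. Next, in electronic energy in the gas phase, the change from B3LYP-D3(BJ)/def2-SVP to M06-2X/def2-TZVP//B3LYP-D3(BJ)/def2-SVP raises the barrier, counted from the reactant at its lowest located minimum, by 7.4 kcal/mol. The third comparison is this one: in electronic energy in the gas phase, the change from B3LYP-D3(BJ)/def2-SVP to PBE0-D3(BJ)/def2-TZVP//B3LYP-D3(BJ)/def2-SVP raises the barrier, counted from the reactant at its lowest located minimum, by 4.2 kcal/mol.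

The surrounding medium comes last. Going from the gas phase to a conductor-like polarizable continuum model of acetonitrile at B3LYP-D3(BJ)/def2-SVP, in electronic energy, moves the barrier, counted from the reactant at its lowest located minimum, by 0.9 kcal/mol, which counts as about the same, and going from the gas phase to the SMD (solvation model based on density) continuum model of acetonitrile at B3LYP-D3(BJ)/def2-SVP, in electronic energy, moves the barrier, counted from the reactant at its lowest located minimum, by 0.5 kcal/mol, which counts as about the same. For the other solvent, going from the gas phase to a conductor-like polarizable continuum model of toluene at B3LYP-D3(BJ)/def2-SVP, in electronic energy, moves the barrier, counted from the reactant at its lowest located minimum, by 0.4 kcal/mol, which counts as about the same, and going from the gas phase to the SMD (solvation model based on density) continuum model of toluene at B3LYP-D3(BJ)/def2-SVP, in electronic energy, moves the barrier, counted from the reactant at its lowest located minimum, by 0.1 kcal/mol, which counts as about the same.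

Where does the step lead? The path ends with a reaction energy in electronic energy between the minima at the two ends of the path at ωB97M-V/def2-TZVP//B3LYP-D3(BJ)/def2-SVP in the gas phase that comes to -12.6 kcal/mol. It also has a reaction energy in electronic energy between the minima at the two ends of the path at B3LYP-D3(BJ)/def2-SVP in the gas phase that comes to -18.1 kcal/mol. The step shows a reaction energy in electronic energy between the separate, relaxed molecules of the two sides at ωB97M-V/def2-TZVP//B3LYP-D3(BJ)/def2-SVP in the gas phase that comes to -8.0 kcal/mol. The blind forecast of -12.0 kcal/mol for the reaction energy in electronic energy between the separate, relaxed molecules of the two sides at ωB97M-V/def2-TZVP//B3LYP-D3(BJ)/def2-SVP in the gas phase lies 4.0 kcal/mol under the calculated value.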